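Let us put the step on the board and read it slowly: `[CH:8]1=[CH:1][CH2:7][S:5][CH:6]=[CH:2]1>>[CH:8](/[CH:1]=[CH2:7])=[CH:2]/[CH:6]=[S:5]`. The forecaster reasoned that a long and relatively weak carbon-sulfur single bond would be the thing to pay for here. The step drawn here, read from left to right, is a six-electron ring opening of a 2H-thiopyran, in which the bond from sulfur to the saturated ring carbon breaks, to an open-chain thiocarbonyl compound with a cis middle double bond.

Let us walk around the ring, which has six atoms. S5 is joined to the saturated carbon C7 and to C6. C6 is double-bonded to C2, C2 is joined to C8, C8 is double-bonded to C1, and C1 is joined to C7. In the drawn product, the chain runs from the methylene end C7 through C1, C8, C2 and C6 to S5. S5-C7 is the one bond that breaks, and no bond forms. As drawn, C7-C1, C8-C2 and S5-C6 each rise to a double bond, while C1-C8 and C2-C6 each drop to a single bond.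

Now we follow the forecaster's line of thought. The forecaster reasoned that the cost of stretching S5-C7 would be balanced against the conjugation building up in the forming chain. The forecaster judged the new carbon-sulfur double bond to be a poor pi bond, so the open chain would lack the stabilization of a carbonyl analogue. It reasoned that the opening should therefore run uphill. It reasoned that an uphill step should have a late transition state, with the ring bond stretched and S5-C6 largely double already. The forecaster concluded that the transition state would offer only moderate relief from the unfavourable energy balance. It guessed one figure for the barrier and another for S5-C7 at the transition state.

With that on the board, we turn to the calculation. The level is ωB97X-D/def2-TZVP//B3LYP-D3(BJ)/def2-SVP in the gas phase, the energies are given in electronic energy and a barrier is counted from the minimum at the reactant end of the path, unless something else is named. The path runs in one stage. For the ring opening we have a barrier of 31.0 kcal/mol above the minimum at the reactant end of the path, in electronic energy at ωB97X-D/def2-TZVP//B3LYP-D3(BJ)/def2-SVP in the gas phase. The blind forecast of 29.0 kcal/mol for the barrier in electronic energy above the minimum at the reactant end of the path at ωB97X-D/def2-TZVP//B3LYP-D3(BJ)/def2-SVP in the gas phase came out 2.0 kcal/mol too low, which counts as a hit. The open chain stands at a reaction energy of 25.7 kcal/mol between the minima at the two ends of the path, in electronic energy at ωB97X-D/def2-TZVP//B3LYP-D3(BJ)/def2-SVP in the gas phase.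

Next we look at the bond that breaks. The optimised structures have an S5-C7 distance of 1.84 Å at the reactant end of the path and an S5-C7 distance of 2.62 Å at the transition state. The forecast of 2.35 Å for S5-C7 came out 0.27 Å too short.

We need one convention for what comes next: the charges are IAO charges and the bond orders are of Wiberg's kind, in the IAO basis, at B3LYP-D3(BJ)/def2-SVP. Let us take the two atoms of the breaking bond. Sulfur has 0.18 e on S5 at the reactant end of the path and -0.02 e on S5 at the transition state. At the methylene end we read -0.32 e on C7 at the reactant end of the path and -0.21 e on C7 at the transition state.

Then we go around the ring at the saddle point, bond by bond. The ring bond and its neighbour through sulfur appear as S5-C7 with a bond order of 0.31 and S5-C6 with a bond order of 1.60. Along the carbon chain we find C7-C1 with a bond order of 1.57 and C8-C2 with a bond order of 1.47. The remaining two carbon-carbon bonds appear as C1-C8 with a bond order of 1.33 and C2-C6 with a bond order of 1.34. S5-C7 stands at 76% of its change in bond order. The blind forecast that the transition state would be late holds: the saddle point is late.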